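The forecaster could see the structures, the bonds that change, the level and the medium, and it could see no number of the calculation. The step in question is `CCC[C@@H:8]([CH:4]=[CH2:7])[S:6][C:2]#[N:9]>>CCC/[CH:8]=[CH:4]\[CH2:7][N:9]=[C:2]=[S:6]`. The step drawn here, read from left to right, is a [3,3]-sigmatropic rearrangement of an allylic cyanate or thiocyanate to an isocyanate or isothiocyanate.

What does the drawing show? C8 carries a propyl group, a vinyl group made of C4 and C7, and S6, and S6 is bonded to the cyano carbon C2. N9-C7 is the new bond, and S6-C8 is lost. In the drawn product C8-C4 rises to a double bond, C4-C7 drops to a single bond, C2-S6 rises to a double bond, and N9-C2 drops from a triple to a double bond.

What should the climb cost? The forecaster pictured the vinyl electrons and the cyano triple bond sliding around a ring of six atoms along with the breaking sulfur-carbon bond. The forecaster reasoned that the propyl group on C8 should help, since a secondary bond would stretch more willingly than a primary one. It reasoned that the bond from sulfur to carbon would be long and weak, and that the new internal double bond would add alkene substitution. It also expected the nitrogen end to be a good nucleophilic terminus. The forecaster judged that the barrier should lie near the middle of the range for cyclic shifts.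

What should the saddle look like? The forecaster reasoned that S6-C8 should be considerably stretched because breaking it would cost less than forming the new bond to nitrogen. N9-C7 should be clearly engaged and still short of a full bond. The forecaster concluded that both bonds would stand about midway in a balanced ring and that the transition state would be central.

Energies come next. Energies are given in enthalpy at ωB97X-D/def2-TZVP//B3LYP-D3(BJ)/def2-SVP in the gas phase and a barrier is counted from the minimum at the reactant end of the path, unless something else is named. For the whole step the calculation gives a reaction energy of -5.9 kcal/mol between the minima at the two ends of the path, in enthalpy at ωB97X-D/def2-TZVP//B3LYP-D3(BJ)/def2-SVP in the gas phase. The climb comes out as a barrier of 24.7 kcal/mol above the minimum at the reactant end of the path, in enthalpy at ωB97X-D/def2-TZVP//B3LYP-D3(BJ)/def2-SVP in the gas phase. The blind forecast of 25.0 kcal/mol for the barrier in enthalpy above the minimum at the reactant end of the path at ωB97X-D/def2-TZVP//B3LYP-D3(BJ)/def2-SVP in the gas phase proved 0.3 kcal/mol too high, which counts as a hit.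

How far apart are the reacting atoms? For the bond that forms, the computed structures have an N9-C7 distance of 1.44 Å at the product end of the path and an N9-C7 distance of 2.16 Å at the transition state. The forecast of 2.20 Å for N9-C7 proved 0.04 Å too long, which counts as a hit.

The bond that breaks comes with an S6-C8 distance of 1.89 Å at the reactant end of the path and an S6-C8 distance of 2.65 Å at the transition state. The forecast of 2.50 Å for S6-C8 proved 0.15 Å too short, which counts as a hit.

What do the bonds of the ring look like at the saddle? By bond order is meant the Wiberg bond order in the IAO basis, by charge the IAO charge, at B3LYP-D3(BJ)/def2-SVP. The two bonds drawn as forming and breaking carry N9-C7 with a bond order of 0.30 at the transition state and S6-C8 with a bond order of 0.29. The optimised structure gives C2-S6 with a bond order of 1.52 and C8-C4 with a bond order of 1.49. The ring also holds N9-C2 with a bond order of 2.41 and C4-C7 with a bond order of 1.45.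

And the charges? On sulfur the calculation sets a charge of 0.21 e on S6 at the reactant end of the path beside a charge of -0.03 e on S6 at the transition state. For the nitrogen the pair is a charge of -0.23 e on N9 at the reactant end of the path and a charge of -0.30 e on N9 at the transition state. The carbon at the other end of the new bond comes with a charge of -0.27 e on C7 at the reactant end of the path and a charge of -0.14 e on C7 at the transition state.

Where on the path does the saddle stand? The path has a single stage. N9-C7 has covered 30% of the way to its product bond order at the transition state, and S6-C8 has covered 68% of the way to its product bond order. Against the guess that both bonds would stand about midway, N9-C7 falls short of that point and S6-C8 is past it. At the transition state, N9-C7 is less advanced than S6-C8. On average the two forming and breaking bonds stand at 49% of their change in bond order at the transition state. The blind forecast that the transition state would be central holds: this is a central transition state.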